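On seeing the two structures, the forecaster thought of a formyl group changing places across a three-carbon frame. What can be read off the drawings without any number? The reactant is `C/[C:8](=[CH:6]\N)[CH:7](N)[CH:9]=O` and the product is `C/[C:8]([CH:6](N)[CH:9]=O)=[CH:7]/N`. In the reactant the formyl carbon C9 is bonded to C7, and C8 bears the methyl group. In the product C9 is bonded to C6. So C7-C9 breaks and C9-C6 forms, and the four atoms C6, C7, C8 and C9 make up the ring of the transition state. C6 and C7 each bear an amino group on both sides of the reaction.

What would have to be known to place the transition state? The forecaster reasoned that the two sides are alike in composition, so that the step should be close to thermoneutral. It reasoned that the transition state should therefore be central. The two partial bonds were expected to have nearly the same length, with C9 pictured as partly bonded to both termini of the frame.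

What would have to be known to guess the barrier? The forecaster argued that a shift of a carbon group across an allyl unit should be electronically unfavourable in one stroke. It thought that the alternative, a cationic frame beside a formyl group carrying the electron pair, would also be costly. The forecaster assumed that the two amino groups would stabilise positive charge on the frame, and that the carbonyl oxygen could take up some electron density. Weighing these, the forecaster expected a high but not extreme barrier.

Whose numbers can speak to all this, and of what kind are they?

The saddle point and the energies are the RGD1 data set's: electronic energies at B3LYP-D3/TZVP in the gas phase, each side as the set optimised it. The set assigned the saddle point to this reaction with a trained classifier and reports no path followed from it at a DFT level. Bond orders (Wiberg, IAO basis) and IAO charges are ours, at B3LYP-D3(BJ)/def2-SVP on the set's geometries.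

How long are the two partial bonds? The calculation gives C9-C6 at 2.04 Å and C7-C9 at 2.03 Å at the transition state. How much bonding is there in each? The calculation gives a C9-C6 bond order of 0.42 and a C7-C9 bond order of 0.45. On the share of change: the two forming and breaking bonds have made 49% of their change in bond order on average.

Now the energies. How high is the climb? The calculation gives a barrier of 58.5 kcal/mol above the reactant. How do the two sides compare? The calculation gives a reaction energy of -0.5 kcal/mol. And the way back? There the calculation gives a reverse barrier of 58.9 kcal/mol above the product.

What became of each item? On the position of the saddle point: the blind forecast that the transition state would be central holds: this is a central transition state. On the forming bond: the blind forecast of 2.10 Å for C9-C6 at the transition state was 0.06 Å too long, which counts as a hit. On the breaking bond: the forecast of 2.10 Å for C7-C9 was 0.07 Å too long, which counts as a hit. On the height of the climb: the blind forecast of 38.0 kcal/mol for the barrier was 20.5 kcal/mol too low.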